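`[CH2:4]=[NH+:6][CH2-:1].CC(=O)N(C)[CH:9]=[CH2:8]>>CC(=O)N(C)[C@@H:9]1[CH2:1][NH:6][CH2:4][CH2:8]1`

`[CH2:4]=[NH+:6][CH2-:1].CC(C)(C)[CH:9]=[CH2:8]>>CC(C)(C)[C@@H:9]1[CH2:1][NH:6][CH2:4][CH2:8]1`

The two reactions shown share their class: either one, taken from left to right as drawn, is a 1,3-dipolar cycloaddition of an azomethine ylide to an alkene.

Both reactions have the same azomethine ylide on the left-hand side, the three-atom chain C4, N6, C1. It stands beside an alkene in which C8 is a methylene end and C9 carries one substituent. The ylide is drawn with a double bond between C4 and N6, a positive charge on N6 and a negative charge on C1. In each case the right-hand side is one molecule with a saturated five-membered ring of C9, C1, N6, C4 and C8, and the drawn charges are gone. Two bonds form, C4-C8 and C1-C9, and these close the ring. C4-N6 drops to a single bond, and C8-C9 drops to a single bond. One group separates the two reactions. The acetyl(methyl)amino member has an acetyl(methyl)amino group on C9, joined through its nitrogen; the tert-butyl member has a tert-butyl group on C9, joined through its quaternary carbon. On the left-hand side that group sits on an alkene carbon and on the right-hand side on a ring carbon, and on both sides C9 is an atom whose bonds change.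

A difference of 1.0 kcal/mol or less is too close to call; above that, the lower reaction energy is the more negative or less positive one; what is compared throughout is the reaction energy at B3LYP-D3(BJ)/def2-SVP in the gas phase; a reaction energy is, for both members, the difference between the separate, relaxed molecules of the two sides, left-hand side subtracted from right-hand side; the four numbers rest on the structures optimised at B3LYP-D3(BJ)/def2-SVP, on which the harmonic frequencies are computed at the same level; each free energy is that of ideal gases at 1 atm and 298.15 K; two molecules end as one in both reactions: translation and rotation are given up for vibration, a loss of entropy that the free energy counts and the electronic energy does not.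

The acetyl(methyl)amino member's reaction energy in electronic energy amounts to -62.1 kcal/mol, the tert-butyl member's to -65.5 kcal/mol; the tert-butyl member's reaction energy is the lower of the two, by 3.4 kcal/mol.

Taken in free energy, the reaction energy is -43.8 kcal/mol in the acetyl(methyl)amino member's case and -46.5 kcal/mol in the tert-butyl member's: a difference of 2.7 kcal/mol, and the tert-butyl member lies lower.

The difference, the tert-butyl member's reaction energy less the acetyl(methyl)amino member's, is itself a reaction energy: that of a formal exchange, the tert-butyl member's reaction run forwards and the acetyl(methyl)amino member's run backwards.

On going from electronic energy to free energy the reaction energy of the acetyl(methyl)amino member shifts by +18.3 kcal/mol, the one of the tert-butyl member by +19.0 kcal/mol; with its sign, the difference is -3.4 kcal/mol before and -2.7 kcal/mol after the change, 0.7 kcal/mol apart.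

The count for this class covers 381 pairs built from 354 reactions: the median sizes are 18.6 kcal/mol for the shift of a reaction energy and 0.5 kcal/mol for the change of a difference; in eight pairs out of ten the change stays at 1.0 kcal/mol or less; of 298 pairs with a lower member in electronic energy, that member is still the lower in free energy in 278, the other one in none, and the call is too close in 20; this pair was itself counted.

Given a further pair from this class, carry the difference in electronic energy over unchanged; eight times out of ten the difference in free energy lies within 1.0 kcal/mol of that; in 278 of the 298 ranked pairs the lower member stays the same; single reaction energies are shifted at least twice as much, 18.6 kcal/mol against 0.5 kcal/mol in the median; the accuracy of the harmonic treatment is not what these counts test.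

This pair's own difference changes by 0.7 kcal/mol between the two settings, within the rule's 1.0 kcal/mol; in electronic energy as in free energy, the lower reaction energy belongs to the tert-butyl member.

How often such an estimate holds was counted on some computed cases of the class; for further cases it may hold less often.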